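`C[CH:1]1[CH2:6][O:3][CH2:5]1`

The ring to watch has four atoms, C1, C6, O3 and C5, and it stands in the reactant of `C[CH:1]1[CH2:6][O:3][CH2:5]1>>C[CH:1]=[CH2:6].[O:3]=[CH2:5]`. In this step, as in every member of its class, a carbon-carbon bond breaks, a carbon-oxygen bond breaks, a carbon-carbon single bond becomes a double bond and a carbon-oxygen single bond becomes a double bond; the members are steps that start from one molecule, all from two public data sets and recomputed here. The class takes in which changing bonds share an atom and leaves out all else in a structure; in size the members go up to 9 non-hydrogen atoms. The reactant is a neutral oxetane, a saturated ring of three carbons and one oxygen. C1 carries a methyl group and one hydrogen and is bonded to both C5 and C6. C5 and C6 are methylene carbons, and O3 bridges them, which puts O3 across the ring from C1. The two bonds that break, C1-C5 and C6-O3, lie opposite each other in the ring and share no atom. The two bonds that remain between these four atoms, C1-C6 and O3-C5, also lie opposite each other. New in the products are two double bonds, one in each of two separate molecules. C1-C6 rises to a double bond in propene, where C1 bears the methyl group and one hydrogen and C6 bears two hydrogens. O3-C5 rises to a double bond in formaldehyde, where C5 bears two hydrogens and O3 has no other bond. At the saddle point the reacting atoms form a ring of four atoms. The two barriers are taken from the minimum at the reactant end of the path; one level serves throughout, B3LYP-D3(BJ)/def2-SVP, for geometries and harmonic frequencies too; free energies are for an ideal gas at 1 atm, 298.15 K; in this class one molecule passes through the saddle point. The Gibbs free energy of activation is the electronic barrier plus the changes in zero-point energy and thermal enthalpy, plus the entropy term, which is minus the temperature times the change in entropy. A correction of -4.1 kcal/mol leads from this step's barrier of 68.5 kcal/mol in electronic energy to 64.4 kcal/mol in free energy. By itself the entropy term is -0.5 kcal/mol: on one molecule's way to the saddle point, translation and nearly all rotation stay as they were. -3.5 kcal/mol is the median correction over 90 of the class's steps, and -4.6 kcal/mol to -2.7 kcal/mol holds four in five of them; the step told here lies inside that range. For a further step of the class: its electronic barrier less 3.5 kcal/mol, margin 1.1 kcal/mol: enough in at least four of five counted steps. Applied here the rule yields 65.0 kcal/mol, the calculation 64.4 kcal/mol; that leaves 0.6 kcal/mol, which is inside the margin.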